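Five reacting atoms make up the ring at the saddle point, and they come from this reaction: `C[N-:5][N+:6]#[C:7]C(F)(F)F.CO/[CH:3]=[CH:1]/C>>CO[C@@H:3]1[N:5](C)[N:6]=[C:7](C(F)(F)F)[C@H:1]1C`. Three of them belong to the nitrile imine on the left: C7 carries the trifluoromethyl group, N6 stands in the middle of the chain, and N5 carries a methyl group. As drawn, C7 and N6 share a triple bond, N6 bears the positive formal charge and N5 the negative one. The other two, C1 and C3, are the carbons of the enol ether's double bond. C3 carries the methoxy group and C1 a methyl group, and these two groups stand on opposite sides of the double bond as drawn.

Reading the labels across the arrow gives the new connections: C7 is joined to C1, and N5 is joined to C3. So the two ends of the three-atom chain reach the two ends of the double bond, and a ring closes. C3, with its methoxy group, is now bonded to N5, which keeps its methyl group. C7 keeps the trifluoromethyl group and is bonded to C1, which keeps its methyl group. The product is a neutral five-membered ring holding two adjacent nitrogens and one double bond, between C7 and N6. Both formal charges are gone from the drawing. C1 and C3 are stereocentres in the product as drawn, each bearing one hydrogen.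

Each number in a solvent rests on single points at the gas-phase geometries, in electronic energy at B3LYP-D3(BJ)/def2-SVP, and is set against the gas phase; the barrier is counted from the complex of the two partners; up to 0.5 kcal/mol counts as about the same. For this saddle point the calculation gives a barrier of 7.5 kcal/mol in the gas phase. For acetonitrile, the conductor-like model raises the barrier by 1.0 kcal/mol; SMD raises it by 1.3 kcal/mol. In the product, N5 is the nitrogen that bears the methyl group, and N6 is the one double-bonded to C7. For toluene, the conductor-like model raises the barrier by 0.5 kcal/mol; SMD raises it by 1.1 kcal/mol: the first counts as about the same as in the gas phase. Between the two solvents in the conductor-like model the barrier differs by 0.5 kcal/mol, which counts as about the same. The charges are IAO charges. The labelled atoms are C1 and C3 of the enol ether's double bond and C7, N6 and N5 of the nitrile imine, and at them C7-C1 forms, N5-C3 forms, C1-C3 drops to a single bond and C7-N6 drops from the drawn triple bond to a double bond. The labelled atoms bear about as much charge, whatever its sign, at the transition state as at the reactant end of the path. Take 100 steps computed alike whose labelled atoms bear about as much charge, signs aside, at the transition state: acetonitrile in the conductor-like model lowers the barrier in 51 of them, leaves it about the same in 33 and raises it in 16; this step is among the 16 with the higher barrier; in SMD acetonitrile raises this step's barrier.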